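`CO[C:9](=O)[C@@:6]1(C)[CH:8]=[CH:2][C:1](C(F)(F)F)=[CH:7]1`

C6, the one saturated carbon of the five-membered ring, carries a methyl group and the ester carbon C9, and its ring neighbours are C7 and C8. C7 is doubly bonded to C1, which bears the trifluoromethyl group, and C8 is doubly bonded to C2. The step as drawn is `CO[C:9](=O)[C@@:6]1(C)[CH:8]=[CH:2][C:1](C(F)(F)F)=[CH:7]1>>CO[C:9](=O)[C@H:7]1[C:6](C)=[CH:8][CH:2]=[C:1]1C(F)(F)F`.

What must change? C9-C6 breaks and C9-C7 forms. C6-C8 and C1-C2 each rise to a double bond, while C7-C1 and C2-C8 each drop to a single bond. C7 is the saturated ring carbon of the product, bearing a hydrogen and the ester group.

As drawn, from left to right, this step is a [1,5]-sigmatropic shift of an acyl group around a cyclopentadiene ring.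

How hard should this be, judged from the structures alone? The forecaster reasoned that the carbonyl carbon could bridge C6 and C7 in the transition state. It reasoned that the oxygen lone pairs of the ester would stabilize the partial bonds. The forecaster pictured the migrating carbon as electrophilic and the ring as electron rich. The forecaster expected the trifluoromethyl group on C1 to disfavour the transition state slightly.

And which end of the step should lie lower? The forecaster argued that the product would spread out the two groups that share C6 in the reactant. A methyl group on a double bond should stabilize that alkene. It thought the ester would suffer less compression on a carbon bearing hydrogen. The forecaster concluded that the step would run downhill.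

How high is the saddle point? Here the level is ωB97M-V/def2-TZVP//B3LYP-D3(BJ)/def2-SVP in the gas phase, energies are told in electronic energy and a barrier is measured from the reactant at its lowest located minimum, save where something else is named. The calculation finds a 29.7 kcal/mol barrier above the reactant at its lowest located minimum, in electronic energy at ωB97M-V/def2-TZVP//B3LYP-D3(BJ)/def2-SVP in the gas phase. The blind forecast of 23.0 kcal/mol for the barrier in electronic energy above the reactant at its lowest located minimum at ωB97M-V/def2-TZVP//B3LYP-D3(BJ)/def2-SVP in the gas phase proved 6.7 kcal/mol too low.

What happens to that figure as the kind of energy changes? The vibrations enter first, with a 28.4 kcal/mol barrier above the reactant at its lowest located minimum, in electronic energy with zero-point energy at ωB97M-V/def2-TZVP//B3LYP-D3(BJ)/def2-SVP in the gas phase. Next stands a 28.3 kcal/mol barrier above the reactant at its lowest located minimum, in enthalpy at ωB97M-V/def2-TZVP//B3LYP-D3(BJ)/def2-SVP in the gas phase. Free energy then brings a 30.3 kcal/mol barrier above the reactant at its lowest located minimum, in free energy (harmonic, 1 atm) at ωB97M-V/def2-TZVP//B3LYP-D3(BJ)/def2-SVP in the gas phase.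

The treatment of low modes after Grimme gives each vibration an entropy between that of a harmonic oscillator and that of a free rotor, the closer to the rotor the softer the vibration, while zero-point energy and enthalpy stay harmonic. That treatment yields a 29.3 kcal/mol barrier above the reactant at its lowest located minimum, in free energy (low modes after Grimme, 1 atm) at ωB97M-V/def2-TZVP//B3LYP-D3(BJ)/def2-SVP in the gas phase. Under the other standard state come a 30.3 kcal/mol barrier above the reactant at its lowest located minimum, in free energy (harmonic, 1 M) at ωB97M-V/def2-TZVP//B3LYP-D3(BJ)/def2-SVP in the gas phase and a 29.3 kcal/mol barrier above the reactant at its lowest located minimum, in free energy (low modes after Grimme, 1 M) at ωB97M-V/def2-TZVP//B3LYP-D3(BJ)/def2-SVP in the gas phase.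

From where is the climb counted? Taken from the path's own end, the climb appears as a 29.7 kcal/mol barrier above the minimum at the reactant end of the path, in electronic energy at ωB97M-V/def2-TZVP//B3LYP-D3(BJ)/def2-SVP in the gas phase.

Where does the step lead? The step shows a -3.9 kcal/mol reaction energy between the minima at the two ends of the path, in electronic energy at ωB97M-V/def2-TZVP//B3LYP-D3(BJ)/def2-SVP in the gas phase. It also has a -3.8 kcal/mol reaction energy between the reactant and the product, each at its lowest located minimum, in electronic energy at ωB97M-V/def2-TZVP//B3LYP-D3(BJ)/def2-SVP in the gas phase. The third figure is a -6.2 kcal/mol reaction energy between the minima at the two ends of the path, in electronic energy at B3LYP-D3(BJ)/def2-SVP in the gas phase. The blind forecast of -4.0 kcal/mol for the reaction energy in electronic energy between the reactant and the product, each at its lowest located minimum at ωB97M-V/def2-TZVP//B3LYP-D3(BJ)/def2-SVP in the gas phase proved 0.2 kcal/mol too low, which counts as a hit.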